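The bonds to account for in `CC(=O)Oc1cn[c:8]([N:5]=[N+:1]=[N-:3])[n:9]c1>>CC(=O)Oc1cn[c:8]2[n:5][n:1][n:3][n:9]2c1` are N9-N3, C8-N5, N5-N1 and N1-N3. The step drawn here, read from left to right, is an azide-tetrazole ring closure.

The reactant is a pyrimidine, a six-membered ring that holds two nitrogen atoms, one of them N9. Both ring nitrogens stand next to C8, the ring carbon that carries the azide group. The azide is an unbranched chain of three nitrogen atoms: C8 bears N5, N5 is double-bonded to N1, and N1 is double-bonded to the terminal N3. As drawn, N1 carries a formal positive charge and N3 a formal negative charge, and the molecule as a whole is neutral. N3 is bonded to N1 alone, while N9 is bonded to C8 and to a ring carbon that bears a hydrogen. On the ring carbon opposite C8 stands an acetoxy group, attached through its ester oxygen; none of its bonds changes in this step, and it is adjacent to no reacting atom.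

The one bond that forms is N9-N3, which joins the end of the chain to the ring nitrogen next to C8. No bond breaks. C8-N5, drawn single in the reactant, gains double-bond character, while N5-N1, drawn double, loses some. N1-N3, drawn double in the reactant, is a bond of the new ring in the product. That new ring is five-membered, made up of C8, N5, N1, N3 and N9, and it shares C8 and N9 with the six-membered ring. N9 now bears three ring bonds, N3 has two neighbours, and the two formal charges of the chain are gone.

Gas phase, electronic energies, barriers from the reactant at its lowest located minimum; the geometries come from B3LYP-D3(BJ)/def2-SVP. Between B3LYP/def2-SVP and B3LYP-D3(BJ)/def2-SVP this step's barrier moves by -0.6 kcal/mol: from 25.4 kcal/mol to 24.8 kcal/mol. That move has a median of -0.6 kcal/mol in its class (355 steps computed alike) and runs from -1.0 kcal/mol to -0.5 kcal/mol in eight of ten: this step lies inside that span. In eight of ten or more of these steps the class's median, added to the barrier at B3LYP/def2-SVP, gave the barrier at B3LYP-D3(BJ)/def2-SVP to within 0.4 kcal/mol: on a next step of the class computed alike allow for that much. Held against this step: the sum, 24.8 kcal/mol, lies 0.0 kcal/mol from the barrier at B3LYP-D3(BJ)/def2-SVP, 24.8 kcal/mol: inside the allowance.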